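I start with two members, the pentafluorophenyl one and the tert-butyl one. The pentafluorophenyl reaction is drawn as `C[C:9]#[N+:7][CH2-:3].C[C:2]#[C:6]c1c(F)c(F)c(F)c(F)c1F>>C[C:9]1=[N:7][CH2:3][C:6](c2c(F)c(F)c(F)c(F)c2F)=[C:2]1C`. The tert-butyl reaction is drawn as `C[C:9]#[N+:7][CH2-:3].CC(C)(C)[C:6]#[C:2]C>>CC(C)(C)[C:6]1=[C:2](C)[C:9](C)=[N:7][CH2:3]1`.

I read the left side of each. One partner is identical in both: `[CH2-:3][N+:7]#[C:9]C`. Its methylene end is C3. Then comes N7, then C9, and C9 carries a methyl group. As drawn, C3 has a formal negative charge and N7 a formal positive one. The other partner is an alkyne. C2 is the alkyne carbon with the methyl group. C6 is the alkyne carbon with the group that varies.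

Now the right side. Two bonds form: C9-C2 and C3-C6. The product is drawn with one five-membered ring, and that ring holds one nitrogen. C2-C6 and N7-C9 are each triple on the left and double on the right. Both formal charges are gone in the product. That much is common to all six members, and the labels carry over unchanged.

Next I bring in the other four alkynes. They are `C[C:2]#[C:6]c1ccc(F)cc1`, `C[C:2]#[C:6]c1ccc(Br)cc1`, `C[C:2]#[C:6]c1ccc(C#N)cc1` and `C[C:2]#[C:6]c1cccc(C(F)(F)F)c1`. The first partner stays the same throughout. The methyl group on C2 stays too. The only change is the group on C6, and C6 is itself an atom that takes a new bond.

I sort the members by what is drawn on C6. Five members have a benzene ring there. The tert-butyl member has a saturated carbon bearing three methyl groups, and it stands alone in that respect. Among the rings, I see three kinds. The 4-fluorophenyl, 4-bromophenyl and 4-cyanophenyl members each carry one group opposite the ring carbon bonded to C6. The 3-(trifluoromethyl)phenyl member carries its one group two ring bonds from that carbon. The pentafluorophenyl member has fluorine on all five of the other ring carbons.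

I have two questions now. How high is the climb from the complex to the transition state in each member? And which other quantity changes along with that climb? I take them in turn.

I need energies for this. The level is ωB97M-V/def2-TZVP//B3LYP-D3(BJ)/def2-SVP in the gas phase and the energies are given in electronic energy, unless something else is named; a barrier is counted from the complex of the two partners. I return to my opening pair. The lowest barrier in electronic energy above the complex of the two partners at ωB97M-V/def2-TZVP//B3LYP-D3(BJ)/def2-SVP in the gas phase in the series is 11.0 kcal/mol, for the pentafluorophenyl member. The highest barrier in electronic energy above the complex of the two partners at ωB97M-V/def2-TZVP//B3LYP-D3(BJ)/def2-SVP in the gas phase in the series is 17.1 kcal/mol, for the tert-butyl member. The series covers a range of 6.1 kcal/mol between the lowest and the highest value of the barrier in electronic energy above the complex of the two partners at ωB97M-V/def2-TZVP//B3LYP-D3(BJ)/def2-SVP in the gas phase in the series.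

Four members are still open, all of them rings with a single group. I read off a 14.4 kcal/mol barrier in electronic energy above the complex of the two partners at ωB97M-V/def2-TZVP//B3LYP-D3(BJ)/def2-SVP in the gas phase for the 4-fluorophenyl member. Beside it I set a 13.9 kcal/mol barrier in electronic energy above the complex of the two partners at ωB97M-V/def2-TZVP//B3LYP-D3(BJ)/def2-SVP in the gas phase for the 4-bromophenyl member. For the remaining two, the barrier in electronic energy above the complex of the two partners at ωB97M-V/def2-TZVP//B3LYP-D3(BJ)/def2-SVP in the gas phase for the 3-(trifluoromethyl)phenyl member, 12.7 kcal/mol, and that for the 4-cyanophenyl member, 13.0 kcal/mol, are about the same.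

I go on with one quantity at a time, and the energy of the whole step comes next. I begin again with my opening pair. One entry is a reaction energy of -92.6 kcal/mol in electronic energy between the minima at the two ends of the path at ωB97M-V/def2-TZVP//B3LYP-D3(BJ)/def2-SVP in the gas phase for the pentafluorophenyl member. The other is a reaction energy of -87.6 kcal/mol in electronic energy between the minima at the two ends of the path at ωB97M-V/def2-TZVP//B3LYP-D3(BJ)/def2-SVP in the gas phase for the tert-butyl member. I add the single-group rings one by one. Next comes a reaction energy of -91.2 kcal/mol in electronic energy between the minima at the two ends of the path at ωB97M-V/def2-TZVP//B3LYP-D3(BJ)/def2-SVP in the gas phase for the 3-(trifluoromethyl)phenyl member. Then I note a reaction energy of -90.4 kcal/mol in electronic energy between the minima at the two ends of the path at ωB97M-V/def2-TZVP//B3LYP-D3(BJ)/def2-SVP in the gas phase for the 4-bromophenyl member. I also write down a reaction energy of -90.5 kcal/mol in electronic energy between the minima at the two ends of the path at ωB97M-V/def2-TZVP//B3LYP-D3(BJ)/def2-SVP in the gas phase for the 4-fluorophenyl member. The sixth entry is a reaction energy of -90.1 kcal/mol in electronic energy between the minima at the two ends of the path at ωB97M-V/def2-TZVP//B3LYP-D3(BJ)/def2-SVP in the gas phase for the 4-cyanophenyl member.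

Does the reaction energy go along with the barrier here?

Among the six members, in every pair that differs in both, the lower barrier in electronic energy above the complex of the two partners at ωB97M-V/def2-TZVP//B3LYP-D3(BJ)/def2-SVP in the gas phase goes with the lower reaction energy between the minima at the two ends of the path; in three further pairs the barrier differs though the reaction energy does not.

Now I look at the geometry. Two new bonds give me two distances per member. I read 2.34 Å for C9-C2 and 2.64 Å for C3-C6 at the transition state of the pentafluorophenyl member, 2.42 Å for C9-C2 and 2.62 Å for C3-C6 at the transition state of the tert-butyl member and 2.36 Å for C9-C2 and 2.57 Å for C3-C6 at the transition state of the 4-fluorophenyl member. I add 2.34 Å for C9-C2 and 2.61 Å for C3-C6 at the transition state of the 3-(trifluoromethyl)phenyl member, 2.34 Å for C9-C2 and 2.60 Å for C3-C6 at the transition state of the 4-bromophenyl member and 2.31 Å for C9-C2 and 2.67 Å for C3-C6 at the transition state of the 4-cyanophenyl member.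

Does the C9-C2 distance at the transition state go along with the barrier?

Among the six members, in every pair that differs in both, the lower barrier in electronic energy above the complex of the two partners at ωB97M-V/def2-TZVP//B3LYP-D3(BJ)/def2-SVP in the gas phase goes with the shorter C9-C2 distance at the transition state; in six further pairs the barrier differs though that distance does not.

I take the other distance next. Does the C3-C6 distance at the transition state go along with the barrier?

Among the six members, in five of the six pairs that differ in both, the lower barrier in electronic energy above the complex of the two partners at ωB97M-V/def2-TZVP//B3LYP-D3(BJ)/def2-SVP in the gas phase goes with the longer C3-C6 distance at the transition state, in the other one with the shorter; in six further pairs the barrier differs though that distance does not.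

I turn from distances to atoms. Bond orders are Wiberg bond orders in the IAO basis and charges are IAO charges, at B3LYP-D3(BJ)/def2-SVP. C2 is the alkyne carbon that bonds to C9, and its neighbour C6 holds the varied group. I write down its value member by member. I have a charge of -0.01 e on C2 at the transition state of the pentafluorophenyl member, a charge of -0.07 e on C2 at the transition state of the tert-butyl member and a charge of -0.05 e on C2 at the transition state of the 4-fluorophenyl member. I add a charge of -0.04 e on C2 at the transition state of the 3-(trifluoromethyl)phenyl member, a charge of -0.04 e on C2 at the transition state of the 4-bromophenyl member and a charge of -0.03 e on C2 at the transition state of the 4-cyanophenyl member.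

One question is left for single members. How far has each new bond come? I check the member with no ring on C6: C9-C2 and C3-C6 are about equally far along at the transition state of the tert-butyl member. I check one ring as well: at the transition state of the 4-fluorophenyl member, C9-C2 and C3-C6 are about equally far along. Finally I ask where the saddle point lies along the path. The transition state is early in all six members.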